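Let us start with what sits around the reacting atoms in `C=[C:3](N)[O:2][C:1](=[O:8])[N:7](C)C>>C=[C:3](N)[N:7](C)C.[O:8]=[C:1]=[O:2]`. On the left, C3 carries a methylene end and an amino group, and it is joined through O2 to C1. C1 carries the carbonyl oxygen O8 and the nitrogen N7, and N7 bears two methyl groups. On the right, N7 sits on C3, with the methylene end and the amino group still in place, and C1 has departed with both oxygens as carbon dioxide, `[O:8]=[C:1]=[O:2]`. So N7-C3 forms, while C3-O2 and N7-C1 break, and C1-O2 rises to a double bond.

We work with one set of geometries. The saddle point and the minima on both sides are optimised at B3LYP-D3(BJ)/def2-SVP in the gas phase, and every other level is a single point on those geometries. At the saddle point, four of the five labelled atoms form a ring, and a bond that changes only in its computed order, C1-O8, lies outside it. How high is this saddle point? What does each further level give for it? And how far apart do the levels stand for this one step?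

Barriers are counted from the minimum at the reactant end of the path; unless something else is named they are given in electronic energy, in the gas phase, at B3LYP-D3(BJ)/def2-SVP. For the step on our board, the calculation gives a barrier in electronic energy above the minimum at the reactant end of the path at B3LYP-D3(BJ)/def2-SVP in the gas phase that comes to 55.7 kcal/mol. The first single point comes out with a barrier in electronic energy above the minimum at the reactant end of the path at B3LYP/def2-SVP//B3LYP-D3(BJ)/def2-SVP in the gas phase that comes to 58.8 kcal/mol. The second single point yields a barrier in electronic energy above the minimum at the reactant end of the path at M06-2X/def2-TZVP//B3LYP-D3(BJ)/def2-SVP in the gas phase that comes to 57.5 kcal/mol.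

Now we turn to the step as a whole. The optimised structures at both ends give a reaction energy of -5.7 kcal/mol in electronic energy between the minima at the two ends of the path at B3LYP-D3(BJ)/def2-SVP in the gas phase. The first single point brings a reaction energy of -4.0 kcal/mol in electronic energy between the minima at the two ends of the path at B3LYP/def2-SVP//B3LYP-D3(BJ)/def2-SVP in the gas phase. The second single point brings a reaction energy of -5.8 kcal/mol in electronic energy between the minima at the two ends of the path at M06-2X/def2-TZVP//B3LYP-D3(BJ)/def2-SVP in the gas phase.

What does the dispersion term do for this saddle point? In the calculation, at B3LYP-D3(BJ)/def2-SVP, in electronic energy, the D3(BJ) dispersion term lowers the barrier, counted from the minimum at the reactant end of the path, by 3.1 kcal/mol. And how far does the remaining level stand from the level of the geometries? For this saddle point, in electronic energy in the gas phase, the change from B3LYP-D3(BJ)/def2-SVP to M06-2X/def2-TZVP//B3LYP-D3(BJ)/def2-SVP raises the barrier, counted from the minimum at the reactant end of the path, by 1.9 kcal/mol.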